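`CC(C)O[C:5]1=[CH:9][CH2:7][N:4]=[N:2][C@H:6]1C>>CC(C)O/[C:5]([CH:9]=[CH2:7])=[CH:6]\C.[N:4]#[N:2]` and `CC(C)[C:5]1=[CH:9][CH2:7][N:4]=[N:2][C@@H:6]1C>>CC(C)/[C:5]([CH:9]=[CH2:7])=[CH:6]\C.[N:4]#[N:2]`. One class holds both reactions shown: taken from left to right as drawn, either one is a retro-Diels-Alder loss of dinitrogen from a 3,6-dihydropyridazine to a diene. In the isopropoxy member and the isopropyl member, the same atoms take part in the same bond changes. Each left-hand side is one molecule, a six-membered ring running C5, C9, C7, N4, N2, C6, with a methyl group on C6. Each right-hand side is two molecules: dinitrogen, made up of N2 and N4, and an open-chain diene with the carbon sequence C7, C9, C5, C6. Two bonds of the ring are gone on the right-hand side, C7-N4 and C6-N2. N2-N4 is double on the left-hand side and triple on the right-hand side. C9-C5 is double on the left-hand side and single on the right-hand side; C7-C9 and C5-C6 are single on the left-hand side and double on the right-hand side. The one group changed sits on C5: an isopropoxy group, attached through its oxygen, in the isopropoxy member, and an isopropyl group, attached through its central carbon, in the isopropyl member. On the right-hand side it sits on C5 of the diene. C5 is itself an atom of two changing bonds, C9-C5 and C5-C6, and stands next to C6, which is bonded to N2 on the left-hand side. The same structures, those optimised in the gas phase, are used in both media; which member has the lower, that is the more negative, reaction energy is said only for differences above 1.0 kcal/mol; what is compared throughout is the electronic reaction energy at B3LYP-D3(BJ)/def2-SVP; for both members the reaction energy is taken between the separate, relaxed molecules of the two sides, right-hand side less left-hand side. The isopropoxy member has a reaction energy of -29.8 kcal/mol in the gas phase, the isopropyl member one of -28.1 kcal/mol; the difference comes to 1.7 kcal/mol, and the lower value belongs to the isopropoxy member. The reaction energies in a conductor-like polarizable continuum model of toluene are -28.1 kcal/mol (the isopropoxy member) and -26.2 kcal/mol (the isopropyl member); the two differ by 1.9 kcal/mol, with the isopropoxy member the lower. Subtracting the isopropoxy member's reaction energy from the isopropyl member's gives the energy of a formal exchange: the isopropyl member's reaction forwards, the isopropoxy member's backwards. As the medium changes, the isopropoxy member's reaction energy shifts by +1.7 kcal/mol, the isopropyl member's by +1.9 kcal/mol; the difference reads +1.7 kcal/mol in the gas phase and +1.9 kcal/mol in the conductor-like model of toluene and so changes by 0.2 kcal/mol. The count for this class covers 315 pairs built from 253 reactions: this change of medium shifts a reaction energy by 1.7 kcal/mol and the difference within a pair by 0.2 kcal/mol, median sizes; in eight pairs out of ten the difference changes by at most 0.4 kcal/mol; a lower member can be named in the gas phase in 240 pairs: in the conductor-like model of toluene the same member is lower in 233, the other in none, and the call is too close in 7; this pair was itself counted. Looking ahead to the next pair of this class, the difference in the gas phase serves as the estimate in the conductor-like model of toluene, to within 0.4 kcal/mol eight times out of ten; of the 240 ranked pairs the ranking survives in 233; for a single reaction energy the median shift is 1.7 kcal/mol, two times the difference's 0.2 kcal/mol or more; the 0.4 kcal/mol reflects how the differences scatter, not how accurate the continuum model is. The rule, applied to this pair, misses by 0.2 kcal/mol, within the 0.4 kcal/mol allowed; the isopropoxy member stays the lower member, in the gas phase and in the conductor-like model of toluene.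

How often such an estimate holds was counted on some computed cases of the class; for further cases it may hold less often.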